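The reacting atoms of `C=[C:8]([CH:2]=[C:3](C)C)[NH:7]N>>C=[C:8]1[CH-:2][C:3](C)(C)[N@@H+:7]1N` carry these groups as drawn: N7 bears one hydrogen and an amino group, C3 bears two methyl groups, C2 bears one hydrogen, and C8 bears a methylene end. The bonds that change in this step: a carbon-nitrogen bond forms and a carbon-carbon double bond becomes a single bond; the members of its class, steps that start from one molecule, drawn from a public data set and recomputed here, share this pattern. For the class it counts which bonds change and which of them share an atom, nothing else in the molecule; no member has more than 10 non-hydrogen atoms. The reactant is a neutral open-chain molecule with two carbon-carbon double bonds, one between C8 and its methylene end and one between C2 and C3. These two double bonds are linked through a single bond from C8 to C2, and the hydrazine unit is attached to that same C8 through N7. Along the chain N7, C8, C2, C3, the atoms N7 and C3 stand at the two ends, with two atoms between them. In this step N7-C3 forms and C3-C2 drops to a single bond. The new bond closes a four-membered ring of N7, C8, C2 and C3. C3 now bears four single bonds, two of them to its methyl groups. N7 now bears a formal positive charge and four bonds, to C8, C3, its hydrogen and its amino group. C2, with its one hydrogen, bears a formal negative charge. The product is an isomer of the reactant. One level throughout, B3LYP-D3(BJ)/def2-SVP, gas phase, geometries and harmonic frequencies included; in this class one molecule passes through the saddle point; each barrier is taken from the minimum at the reactant end of the path. The energy that vibrations keep at absolute zero, the zero-point energy, differs between starting point and saddle point: that difference is added to the electronic barrier. This step's barrier: 63.2 kcal/mol in electronic energy, 61.2 kcal/mol with zero-point energy; the correction is -2.0 kcal/mol. Four in five of 77 counted steps of the class show a correction from -2.7 kcal/mol to -1.3 kcal/mol, median -2.0 kcal/mol; this step's correction lies inside that range. To estimate a further step of this class, take 2.0 kcal/mol off its electronic barrier and expect to be within 0.7 kcal/mol, as for at least four in five counted steps. Checked on this step itself: 61.2 kcal/mol from the rule, 61.2 kcal/mol from the calculation, a distance of 0.0 kcal/mol, inside the margin.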